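`C[C@:7](C(F)(F)C(F)(F)F)([CH2:2][CH:3]=[CH2:4])[CH:8]=[CH2:5]>>C/[C:7](C(F)(F)C(F)(F)F)=[CH:8]\[CH2:5][CH2:4][CH:3]=[CH2:2]`

`COC(OC)[C@:7](C)([CH2:2][CH:3]=[CH2:4])[CH:8]=[CH2:5]>>COC(OC)/[C:7](C)=[CH:8]/[CH2:5][CH2:4][CH:3]=[CH2:2]`

Taken from left to right as drawn, the one reaction is a Cope rearrangement and so is the other.

One group separates the two reactions: the pentafluoroethyl member carries a pentafluoroethyl group on C7, and the dimethoxymethyl member carries on that same atom a dimethoxymethyl group, a carbon with one hydrogen and two methoxy groups. The left-hand side of each reaction is an open-chain diene in which C7 is a saturated carbon bonded to that group, a methyl group, C2 and C8; C2 is joined to C3, which is double-bonded to C4, and C8 is double-bonded to C5. The right-hand side is another open-chain diene, its carbons running C2, C3, C4, C5, C8, C7 in one chain. In both members C4-C5 forms and C2-C7 breaks. C3-C2 rises to a double bond, and so does C7-C8; C4-C3 drops to a single bond, and so does C8-C5. The changed group stands directly on an atom whose bonds change: on the left-hand side on the carbon that holds C2-C7, on the right-hand side on a carbon of the double bond C7-C8. C4 and C5, the atoms of the new bond, lie further off on each side.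

Structures are not part of the comparison: reactants and products are the gas-phase ones in both media; lower means more negative or less positive, and a lower member is named only where the two differ by more than 1.0 kcal/mol; the level B3LYP-D3(BJ)/def2-SVP and electronic energy are common to the four reaction energies; right-hand side less left-hand side, taken between the reactant and the product, each at its lowest located minimum: that is either member's reaction energy.

The pentafluoroethyl member has a reaction energy of -4.6 kcal/mol in the gas phase, the dimethoxymethyl member one of -3.6 kcal/mol: too close to call, the difference being 1.0 kcal/mol.

In a conductor-like polarizable continuum model of toluene the reaction energy of the pentafluoroethyl member is -4.6 kcal/mol and that of the dimethoxymethyl member -3.5 kcal/mol; the two differ by 1.1 kcal/mol, with the pentafluoroethyl member the lower.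

The difference, the dimethoxymethyl member's reaction energy less the pentafluoroethyl member's, is itself a reaction energy: that of a formal exchange, the dimethoxymethyl member's reaction run forwards and the pentafluoroethyl member's run backwards.

Putting the conductor-like model of toluene in place of the gas phase shifts the pentafluoroethyl member's reaction energy by 0.0 kcal/mol and the dimethoxymethyl member's by +0.1 kcal/mol; the difference between the two changes by 0.1 kcal/mol, from +1.0 kcal/mol to +1.1 kcal/mol.

In this class, where 218 pairs of 172 reactions are counted, one reaction energy shifts by 0.1 kcal/mol and a pair's difference by 0.2 kcal/mol (median sizes); in eight pairs out of ten the difference changes by 0.4 kcal/mol at most; 157 pairs can be ranked in the gas phase, and in the conductor-like model of toluene the ranking is unchanged in 153, reversed in none and lost, as too close, in 4; this pair was itself counted.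

For a pair of the class that was not counted, estimate the difference in the conductor-like model of toluene by the one in the gas phase; eight times out of ten the two lie within 0.4 kcal/mol; the lower member stays the lower in 153 of 157 pairs that can be ranked; single reaction energies are shifted no more than differences in this class: 0.1 kcal/mol against 0.2 kcal/mol in the median; agreement between the two settings is counted; the accuracy of the continuum model is a separate matter.

Held against that rule, this pair's difference changes by 0.1 kcal/mol, within the rule's 0.4 kcal/mol; the call is too close in the gas phase; in the conductor-like model of toluene the lower reaction energy belongs to the pentafluoroethyl member.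

How often such an estimate holds was counted on some computed cases of the class; for further cases it may hold less often.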